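The bonds to be made in `[CH:8]#[N+:7][CH2-:2].CO[CH:6]=[CH2:4]>>CO[C@@H:6]1[CH:8]=[N:7][CH2:2][CH2:4]1` are C8-C6 and C2-C4, and none is drawn as breaking. The step drawn here, read from left to right, is a 1,3-dipolar cycloaddition of a nitrile ylide to an alkene. The nitrile ylide `[CH:8]#[N+:7][CH2-:2]` is a chain of three heavy atoms: C8 carries one hydrogen and a triple bond to N7, N7 bears the formal positive charge, and C2 is a methylene end with the formal negative charge. The alkene `[CH2:4]=[CH:6]OC` is methyl vinyl ether: C6 carries one hydrogen and the methoxy group, and C4 is the methylene end. C6-C4 drops to a single bond. The product `CO[C@@H:6]1[CH:8]=[N:7][CH2:2][CH2:4]1` holds a new five-membered ring of C6, C8, N7, C2 and C4, and both formal charges are gone. C8 now bears a double bond to N7, C2 and C4 are both methylene groups, and C6 is a stereocentre that keeps its methoxy group. In this class two molecules meet at the saddle point; level, geometries and harmonic frequencies: B3LYP-D3(BJ)/def2-SVP; ideal gases, 298.15 K, 1 atm each; barriers count from the separated molecules. A Gibbs free energy of activation adds to the electronic barrier the changes in zero-point energy, thermal enthalpy and, times minus the temperature, entropy. This step's barrier: 8.9 kcal/mol in electronic energy, 21.6 kcal/mol in free energy; the correction is +12.7 kcal/mol. Two molecules become one unit at the saddle point, so free motion turns into vibration: the entropy term alone comes to +12.0 kcal/mol. The corrections of 250 counted steps of the class have a median of +13.2 kcal/mol; four fifths lie from +12.6 kcal/mol to +13.9 kcal/mol; the step told here lies inside that range. The class's lesson for a further step: electronic barrier plus 13.2 kcal/mol for the barrier in free energy; a margin of 0.7 kcal/mol covered at least four in five counted steps. Here: 8.9 kcal/mol plus 13.2 kcal/mol makes 22.1 kcal/mol, against 21.6 kcal/mol computed: 0.5 kcal/mol apart, inside the margin.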